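Notes to self, reactant end of the path: both partners are drawn whole, so this is the place to read the structures slowly. The reaction as drawn: `COC(=O)O[c:9]1nc[cH:6][n:3][n:1]1.c1coc([C:2]#[CH:5])c1>>COC(=O)O[c:9]1nc[cH:6][c:2](-c2ccco2)[cH:5]1.[N:3]#[N:1]`. One partner is `COC(=O)O[c:9]1nc[cH:6][n:3][n:1]1`, a six-membered ring holding three nitrogens, two of them adjacent, N1 and N3. C9 sits between N1 and the remaining ring nitrogen and carries the methyl carbonate group through an oxygen. C6 is the ring carbon bonded to N3 and bears a hydrogen. The other partner is `c1coc([C:2]#[CH:5])c1`: a terminal alkyne, with C2 bonded to the five-membered oxygen ring and C5 bearing the hydrogen. Comparing the two sides of the drawing, C9-C5 and C6-C2 form, and C9-N1 and N3-C6 break. N1 and N3 leave the ring as `N#N`, and what stays is the six-membered ring of `COC(=O)O[c:9]1[cH:5][c:2](-c2ccco2)[cH:6]cn1`, with one nitrogen in it, the methyl carbonate group on C9 and the oxygen ring on C2.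

As drawn, from left to right, this step is a Diels-Alder reaction of a triazine or pyridazine with an alkyne in which dinitrogen leaves in the same kinetic step. From the saddle point the path followed at this level leads down to the aromatic ring and dinitrogen and passes the bicyclic adduct's geometry without stopping at a minimum.

Three things to settle from here: where the saddle point lies, how high it stands, and how the four bonds move against each other. Unless something else is named, barriers are counted from the complex of the two partners and given in electronic energy, in the gas phase, at B3LYP-D3(BJ)/def2-SVP. Bond orders are Wiberg bond orders in the IAO basis.

Where does the transition state lie? The transition state comes at 15% of the stretch of the path in which the bonds change. The atoms to watch are C9 and C6, the ring carbons that carry the changing bonds: 15% into the stretch of the path in which the bonds change, the electronic energy at B3LYP-D3(BJ)/def2-SVP in the gas phase stands at 28.8 kcal/mol above the complex of the two partners; C9-C5 is 2.12 Å long (bond order 0.36), C6-C2 is 2.21 Å long (0.32), C9-N1 is 1.38 Å long (1.20), N3-C6 is 1.38 Å long (1.27). The climb to this saddle point is, in the calculation, a barrier of 28.8 kcal/mol at B3LYP-D3(BJ)/def2-SVP in the gas phase, in electronic energy, above the complex of the two partners. Beside it stands a barrier of 29.8 kcal/mol at ωB97M-V/def2-TZVP//B3LYP-D3(BJ)/def2-SVP in the gas phase, in electronic energy, above the complex of the two partners. How far have the four bonds come at that point? At the transition state the four forming and breaking bonds stand, on average, at 20% of their change in bond order; under 40% counts as early and over 60% as late, so it is early; the per cent of the stretch measures something else, the place on the way.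

Do the bonds change together or one after the other? Along the path C9-C5 and C6-C2 change together, and along the path N3-C6 and C9-N1 change together. And at C9, C9-C5 against C9-N1? Along the path C9-N1 lags behind C9-C5. And at C6, C6-C2 against N3-C6? Along the path N3-C6 lags behind C6-C2. The path runs in two stages through a single transition state, with no minimum between them.

Now N1 and N3, bound for dinitrogen, with their links to C9 and C6 in view: 99% into the stretch of the path in which the bonds change, the electronic energy at B3LYP-D3(BJ)/def2-SVP in the gas phase stands at 59.3 kcal/mol below the complex of the two partners; C9-C5 is 1.41 Å long (bond order 1.32), C6-C2 is 1.42 Å long (1.29), C9-N1 is 2.24 Å long (0.10), N3-C6 is 2.31 Å long (0.09). The path goes on beyond the point at 99% of that stretch: the energy there is still 35.9 kcal/mol above the minimum at the product end of the path. Over the whole path, the calculation gives a reaction energy of -95.2 kcal/mol at B3LYP-D3(BJ)/def2-SVP in the gas phase, in electronic energy, between the minima at the two ends of the path.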